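How far along its path does the saddle point of the step below lie, and where does that stand among the steps of its class?

The groups on and next to the reacting atoms can be read off the reaction as drawn, `O=C(c1ccc([C:7]#[N+:3][S-:8])cc1)C(F)(F)F.Br[C:2]#[CH:9]>>O=C(c1ccc(-[c:7]2[n:3][s:8][cH:9][c:2]2Br)cc1)C(F)(F)F`. In the nitrile sulfide, C7 carries a benzene ring, and the ring position para to C7 holds a ketone carbonyl that carries a trifluoromethyl group. C7 is joined by a triple bond to N3, which bears a formal positive charge and has no substituent. N3 is bonded to the terminal atom S8, which bears a formal negative charge. The other reactant is bromoacetylene: C2 carries the bromine atom, C9 carries a hydrogen atom, and a triple bond joins C2 to C9.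

As drawn, from left to right, this step is a 1,3-dipolar cycloaddition of a nitrile sulfide to an alkyne.

Two bonds form in this step, and none breaks. C7-C2 forms between the aryl-bearing carbon of the nitrile sulfide and the bromine-bearing carbon of the alkyne. S8-C9 forms between the terminal sulfur and the hydrogen-bearing carbon of the alkyne. C7-N3 and C2-C9, each drawn as a triple bond in the reactants, appear as ring bonds in the product. The drawn product has no formal charges. Its new ring has five atoms: three carbons, one nitrogen and one sulfur. Going round that ring from the aryl-bearing carbon, C7 is bonded to N3, N3 to S8, S8 to C9, C9 to C2, and C2 to C7. The substituents stay on the atoms that carried them: the benzene ring on C7, the bromine on C2, the hydrogen on C9. The bromine therefore stands on the ring carbon next to the aryl-bearing C7, and the hydrogen on the ring carbon next to the sulfur. N3 and S8 carry no substituent in the product. The ketone carbonyl and its trifluoromethyl group remain at the para position of the benzene ring, and no bond of theirs changes in this step.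

A bond's progress is the share made of its change in Wiberg bond order from end to end of the path; the energies, electronic, in the gas phase, at B3LYP-D3(BJ)/def2-SVP, count from the complex of the two partners. 15.0 kcal/mol is the barrier, -76.8 kcal/mol the reaction energy. The saddle point in numbers: C7-C2 2.39 Å (bond order 0.20) and S8-C9 2.67 Å (bond order 0.25). 19%: so far, on the mean, the two forming bonds have come at the saddle point; over 205 steps of the class, computed alike, the median is 18%, and the middle eight tenths run from 16% to 20%: this step lies at the upper edge of that span, within a point of its end. Up to a reaction energy of -75.4 kcal/mol, their median, these steps make up the more downhill half, with saddle points at a median of 17%; the other half at 19%: in this class the bonds have come less far at the saddle points of the more downhill steps; this step is of the more downhill half. Over 87 classes computed alike the classes' saddle points lie at a median of 27% in the most downhill third of the classes, by their median reaction energies (-107.9 kcal/mol to -31.5 kcal/mol), of 39% in the middle third and of 51% in the third at the uphill end (-9.5 kcal/mol to +39.7 kcal/mol); this step's class, at -75.4 kcal/mol, stands in the first third; for related steps textbooks know this direction, the more downhill the earlier the saddle point, as the Hammond postulate. On a next step of this step's class allow for 2 points to either side of the class's median: eight of ten or more of its steps lie within that; less far the more downhill that next step is. This step's reaction energy is better taken from ωB97M-V/def2-TZVP, which on the same geometries gives -86.1 kcal/mol. At ωB97M-V/def2-TZVP the median reaction energy for this step's class would be about -83 kcal/mol in place of -75.4 kcal/mol.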